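Study notes, one step. What the forecaster could see: the drawn structures, the bonds that change, the level and the medium. What it could not see: any number from the calculation.

The step is `CC[C:8]1=[C:7](F)[C:5](=[O:6])[C:1](=[O:2])[O:10]1>>CC[C:8]([C:7](F)=[C:5]=[O:6])=[O:10].[C-:1]#[O+:2]`. The step drawn here, read from left to right, is a loss of carbon monoxide from a furan-2,3-dione to an alpha-oxoketene.

Reading the drawing: the ring has five atoms, namely C1, C5, C7, C8 and O10. C1 carries O2 and C5 carries O6, so two carbonyl groups sit side by side in the ring. C7 bears the fluorine, C8 bears the ethyl group, and these two carbons share the ring double bond. Two bonds break, O10-C1 and C1-C5, and both of them are bonds to C1. That frees C1 with O2 as carbon monoxide, and C1-O2 rises to a triple bond. In the piece that stays, O10-C8 rises to a double bond, C5-C7 rises to a double bond, and C7-C8 drops to a single bond. C5 ends up as the central carbon of the ketene, and O10 ends up as the ketone oxygen on C8.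

From these structures the forecaster reasoned toward a barrier, two lengths and a look for the transition state. The forecaster reasoned that the fluorine on C7 would slightly destabilize the forming ketene end. It reasoned that the ethyl group on C8 should stabilize the forming ketone by donation. It expected these two effects to cancel roughly, and it judged that the barrier would carry no net push from either group.

On the lengths, the forecaster argued that C1-C5 should be the weak point. It thought a bond between two carbonyl carbons would already be weak and polarized. It expected the developing ketene character at C5 to assist the rupture, and it expected a long stretch there at the transition state. The forecaster reasoned that O10-C1 would stretch less. It thought this ester-type bond should carry partial double-bond character from the lone pair on the ring oxygen, and it expected only a moderate stretch.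

On the look of the transition state, the forecaster pictured the ring as partly open. The carbon monoxide would still be far from free, and the ketene geometry would be only partly formed. It concluded that the transition state would sit midway between reactant and product.

On to the calculation, one bond at a time. Take C1-C5: the path starts from a ring with a C1-C5 distance of 1.56 Å at the reactant end of the path and reaches a C1-C5 distance of 2.21 Å at the transition state. The forecast of 2.05 Å for C1-C5 is 0.16 Å shorter than the calculated value.

Now the ring oxygen's bond. The path starts with an O10-C1 distance of 1.39 Å at the reactant end of the path and reaches an O10-C1 distance of 2.22 Å at the transition state. The forecast of 1.75 Å for O10-C1 is 0.47 Å shorter than the calculated value. The guess that O10-C1 would stretch less than C1-C5 does not hold.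

Then the motion across the saddle. The transition state carries a single imaginary frequency of 149i cm-1, and C1-C5 makes up 70% of the stretching of the two breaking bonds in the imaginary mode.

For the electronic side of the same structures, one convention to note: charges are IAO charges and bond orders are Wiberg bond orders in the IAO basis, at B3LYP-D3(BJ)/def2-SVP. The bond order of O10-C1 at the transition state, 0.17, is smaller than that of C1-C5, 0.26. Around the chain that stays, the transition state shows an O10-C8 bond order of 1.67 at the transition state, a C5-C7 bond order of 1.44 and a C7-C8 bond order of 1.13. The departing fragment and the carbonyl at C5 have a C1-O2 bond order of 2.44 and a C5-O6 bond order of 2.01.

Next, the charges on the three atoms of the breaking bonds. C1 carries 0.47 e on C1 at the reactant end of the path and 0.24 e on C1 at the transition state. C5 carries 0.27 e on C5 at the reactant end of the path and 0.41 e on C5 at the transition state. O10 carries -0.32 e on O10 at the reactant end of the path and -0.41 e on O10 at the transition state.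

How far have the two breaking bonds come? O10-C1 has covered 84% of the way to its product bond order, and C1-C5 has covered 70% of the way to its product bond order. The two breaking bonds have made 77% of their change in bond order on average. The blind forecast that the transition state would be central does not hold: this is a late transition state.

Last, the energies. Unless the sentence names something else, read every energy as electronic energy at ωB97M-V/def2-TZVP on geometries from B3LYP-D3(BJ)/def2-SVP in the gas phase and every barrier as measured from the minimum at the reactant end of the path. The step as a whole has a reaction energy of 20.2 kcal/mol between the minima at the two ends of the path, in electronic energy at ωB97M-V/def2-TZVP//B3LYP-D3(BJ)/def2-SVP in the gas phase. The climb to the transition state comes out as a 31.1 kcal/mol barrier above the minimum at the reactant end of the path, in electronic energy at ωB97M-V/def2-TZVP//B3LYP-D3(BJ)/def2-SVP in the gas phase. The blind forecast of 30.0 kcal/mol for the barrier in electronic energy above the minimum at the reactant end of the path at ωB97M-V/def2-TZVP//B3LYP-D3(BJ)/def2-SVP in the gas phase lies 1.1 kcal/mol under the calculated value and counts as a hit.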